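`C[C:6](C)=[S+:9][O-:5].Fc1cccc([C:8]#[CH:2])c1`

Five atoms make up the ring of the saddle point in which the bonds change: C6, S9, O5, C2 and C8, labelled in `C[C:6](C)=[S+:9][O-:5].Fc1cccc([C:8]#[CH:2])c1>>C[C:6]1(C)[S:9][O:5][CH:2]=[C:8]1c1cccc(F)c1`. On the left, C6 carries two methyl groups and is drawn double-bonded to S9, a positively charged sulfur that bears O5, the negatively charged oxygen. In the second molecule, C8 carries the fluorophenyl ring, with the fluorine meta to the alkyne, and C2 carries the hydrogen. Two bonds must form, C6-C8 and O5-C2, and they close a new ring in which sulfur and oxygen are neighbours. C6-S9 drops to a single bond, and C8-C2, drawn as a triple bond in the alkyne, is drawn as a double bond in the product. The step drawn here, read from left to right, is a 1,3-dipolar cycloaddition of a sulfine (a thiocarbonyl oxide) to an alkyne.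

The saddle point and the minima on both sides were optimised at B3LYP-D3(BJ)/def2-SVP, and every other level here is a single point on those structures. What barrier does each level give for this step? What reaction energy? By how much does each barrier differ from the one at the level of the optimisation? The level is B3LYP-D3(BJ)/def2-SVP in the gas phase, the energies are given in electronic energy and a barrier is counted from the separated molecules, unless something else is named.

The calculation finds a barrier that comes to 12.0 kcal/mol above the separated molecules, in electronic energy at B3LYP-D3(BJ)/def2-SVP in the gas phase. A change of basis set alone brings a barrier that comes to 20.7 kcal/mol above the separated molecules, in electronic energy at B3LYP-D3(BJ)/def2-TZVP//B3LYP-D3(BJ)/def2-SVP in the gas phase. A second functional on that basis set yields a barrier that comes to 19.4 kcal/mol above the separated molecules, in electronic energy at PBE0-D3(BJ)/def2-TZVP//B3LYP-D3(BJ)/def2-SVP in the gas phase. A third yields a barrier that comes to 23.4 kcal/mol above the separated molecules, in electronic energy at M06-2X/def2-TZVP//B3LYP-D3(BJ)/def2-SVP in the gas phase.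

Each of these levels also gives a number for the two ends of the step. The optimised structures start the series with a -56.9 kcal/mol reaction energy between the separate, relaxed molecules of the two sides, in electronic energy at B3LYP-D3(BJ)/def2-SVP in the gas phase. The single points continue with a -38.3 kcal/mol reaction energy between the separate, relaxed molecules of the two sides, in electronic energy at B3LYP-D3(BJ)/def2-TZVP//B3LYP-D3(BJ)/def2-SVP in the gas phase and a -46.7 kcal/mol reaction energy between the separate, relaxed molecules of the two sides, in electronic energy at PBE0-D3(BJ)/def2-TZVP//B3LYP-D3(BJ)/def2-SVP in the gas phase. The series ends with a -44.4 kcal/mol reaction energy between the separate, relaxed molecules of the two sides, in electronic energy at M06-2X/def2-TZVP//B3LYP-D3(BJ)/def2-SVP in the gas phase.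

How far does each single-point barrier stand from the barrier of the optimisation level? Set against B3LYP-D3(BJ)/def2-SVP, B3LYP-D3(BJ)/def2-TZVP//B3LYP-D3(BJ)/def2-SVP raises the barrier, counted from the separated molecules, by 8.7 kcal/mol; both barriers are in electronic energy in the gas phase. Next in the same order, set against B3LYP-D3(BJ)/def2-SVP, PBE0-D3(BJ)/def2-TZVP//B3LYP-D3(BJ)/def2-SVP raises the barrier, counted from the separated molecules, by 7.4 kcal/mol; both barriers are in electronic energy in the gas phase. For the third functional, set against B3LYP-D3(BJ)/def2-SVP, M06-2X/def2-TZVP//B3LYP-D3(BJ)/def2-SVP raises the barrier, counted from the separated molecules, by 11.4 kcal/mol; both barriers are in electronic energy in the gas phase.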